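`C[O:8][N:4]=O.[H]/N=[CH:3]\C`

A methyl group sits on O8 of the nitrite, and N4 next to it carries a doubly bonded oxygen; C3 of the imine bears a methyl group and H3 and is doubly bonded to a nitrogen that holds a hydrogen. The step as drawn is `C[O:8][N:4]=O.[H]/N=[CH:3]\C>>C[OH:8].[H]/N=[C:3](\C)[N:4]=O`. N4-C3 and O8-H3 form, C3-H3 and O8-N4 break, and the four atoms C3, H3, O8 and N4 make up the ring of the transition state.

From these structures one would expect a single cyclic transition state and no intermediate, and the path should run in one stage. The forecaster reasoned that the four-membered arrangement would force poor orbital overlap. It thought that the C3-H3 bond would be strong and H3 not acidic. It expected the weak O8-N4 bond and the concurrent formation of the new bonds to ease the climb. The forecaster judged the height of the barrier from this balance of costs. The forecaster reasoned that stretching O8-N4 would be the cheapest motion. It expected N4 to lean toward C3 with help from the lone pair of the imine nitrogen. The shift of H3 should lag because C3 would have to rehybridize first. N4-C3 should therefore change before O8-H3. The forecaster reasoned that the products would be level with the reactants or beneath them. It concluded that the transition state would be central.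

The level is B3LYP-D3(BJ)/def2-SVP in the gas phase and the energies are given in electronic energy, unless something else is named; a barrier is counted from the complex of the two partners. The charges are IAO charges and the bond orders are of Wiberg's kind, in the IAO basis.

Where does the transition state lie? The transition state lies at 50% of the stretch of the path in which the bonds change. On its position, the blind forecast that the transition state would be central holds: the four forming and breaking bonds have made 44% of their change in bond order at the transition state, on average: by that measure (under 40% early, over 60% late) it is central; where it lies on the way, in per cent of the stretch, is another measure. In the ring of C3, H3, O8 and N4, at 50% of the stretch of the path in which the bonds change the electronic energy at B3LYP-D3(BJ)/def2-SVP in the gas phase is 49.3 kcal/mol above the complex of the two partners, with N4-C3 at 2.23 Å (bond order 0.26), O8-H3 at 1.29 Å (0.34), C3-H3 at 1.31 Å (0.47), O8-N4 at 2.00 Å (0.46). The climb to this point comes to a barrier of 59.6 kcal/mol in electronic energy above the complex of the two partners at ωB97M-V/def2-TZVP//B3LYP-D3(BJ)/def2-SVP in the gas phase, beside a barrier of 49.3 kcal/mol in electronic energy above the complex of the two partners at B3LYP-D3(BJ)/def2-SVP in the gas phase. The blind forecast of 42.0 kcal/mol for the barrier in electronic energy above the complex of the two partners at B3LYP-D3(BJ)/def2-SVP in the gas phase came out 7.3 kcal/mol too low.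

Do the bonds around H3 and N4 change together or one after the other? Along the path C3-H3 and O8-H3 change together. At the transition state, N4-C3 is less advanced than C3-H3, and at the transition state, N4-C3 is less advanced than O8-N4. As for the sequence, the blind forecast that N4-C3 would change before O8-H3 along the path has the numbers leaning against it: they put O8-H3 ahead, though not by enough on every measure for a firm call. The forecast that the path would run in one stage holds: the path runs in one stage.

For the bonds at N4 and H3, at 98% of the stretch of the path in which the bonds change the electronic energy at B3LYP-D3(BJ)/def2-SVP in the gas phase is 13.0 kcal/mol above the complex of the two partners, with N4-C3 at 1.76 Å (bond order 0.77), O8-H3 at 0.97 Å (0.86), C3-H3 at 2.36 Å (0.01), O8-N4 at 2.29 Å (0.09). The point at 98% of that stretch is not the path's end: its energy stands 16.6 kcal/mol above the minimum at the product end of the path. The step has a reaction energy of -3.6 kcal/mol in electronic energy between the minima at the two ends of the path at B3LYP-D3(BJ)/def2-SVP in the gas phase.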